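Across `COC(OC)c1cc[c:2](-[c:9]2[n:4][o:3][c:7](=O)[o:8]2)cn1>>COC(OC)c1cc[c:2]([N:4]=[C:9]=[O:8])cn1.O=[C:7]=[O:3]`, one bond has to be made, C2-N4, and three have to be broken, C2-C9, N4-O3 and C7-O8. The starting molecule holds two rings, joined through C2 and C9. One is a pyridine ring, in which C2 is separated from the ring nitrogen by one ring carbon, and both ring neighbours of C2 carry hydrogen. The ring carbon para to C2 stands next to the ring nitrogen and bears the dimethoxymethyl group, a carbon with two methoxy groups and one hydrogen. The other ring has five atoms, running C9, N4, O3, C7, O8 and closing from O8 back onto C9. In this ring C9 is doubly bonded to N4 and bears the pyridine ring as its one substituent. C7 stands between the two ring oxygens O3 and O8 and carries a carbonyl oxygen outside the ring. The pyridine product has N4 on C2, with N4 doubly bonded to C9, and C9-O8 rises to a double bond. In the second product, carbon dioxide, O3-C7 rises to a double bond, and C7 keeps its carbonyl oxygen on the other side.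

For this reaction's class there is a card (a summary in numbers, counted over reactions of one class), made from 50 reactions that we computed ourselves; as drawn, each is a loss of carbon dioxide from a dioxazolone to an isocyanate (the Lossen type); these reactions all start from a 1,4,2-dioxazol-5-one whose position 3 bears a pyridin-3-yl ring with a group at its own position 6. Measured from the minimum at the reactant end of the path, every barrier here is an electronic energy at ωB97M-V/def2-TZVP//B3LYP-D3(BJ)/def2-SVP in the gas phase. On the card the middle eight tenths of the barriers run from 44.1 kcal/mol to 45.0 kcal/mol, around a median of 44.5 kcal/mol. On its own members, one left out at a time, the card's estimate errs by 0.3 kcal/mol on the mean and stays within two kcal/mol for 100% of them. Left out in its turn, this reaction is given 44.5 kcal/mol. This reaction's calculated barrier is 44.5 kcal/mol. This barrier lies inside the span in which eight of ten of the card's barriers lie. Estimate and calculation agree to the tenth, where the card's mean error is 0.3 kcal/mol. At the saddle point, the card has C2-N4 between 2.13 Å and 2.16 Å in eight of ten reactions and estimates 2.15 Å; calculated: 2.15 Å; the card has C2-C9 between 1.52 Å and 1.53 Å in eight of ten reactions and estimates 1.52 Å; calculated: 1.53 Å; the card has N4-O3 between 1.91 Å and 1.95 Å in eight of ten reactions and estimates 1.93 Å; calculated: 1.93 Å; the card has C7-O8 between 2.06 Å and 2.20 Å in eight of ten reactions and estimates 2.13 Å; calculated: 2.15 Å.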